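Read the groups off the drawing of `C/[CH:2]=[N+:1](/C)[O-:5].C[C:8](C)=[CH:3]C(F)F>>C[C@@H:2]1[N:1](C)[O:5][C@@H:3](C(F)F)[C:8]1(C)C`: C2 carries a methyl group and a hydrogen, N1 carries a methyl group and bears the formal positive charge, and its neighbour O5 bears the formal negative charge. On the other molecule, C8 carries two methyl groups, and C3 carries a hydrogen and the difluoromethyl group.

As drawn, from left to right, this step is a 1,3-dipolar cycloaddition of a nitrone to an alkene.

Which bonds must change? C2-C8 forms and O5-C3 forms, and the product holds a ring of five atoms: N1, O5, C3, C8 and C2. C2-N1 drops to a single bond, and so does C8-C3. At the transition state the reacting atoms form a ring of five atoms, and its shape is endo.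

That saddle point is one structure, and the questions about its height are several. Which number is the barrier of this step? Does that number stay where it is when zero-point energy, enthalpy and free energy take the place of the bare electronic energy? What does the choice of reference state do to a free energy?

Start from the bare electronic energy. The level is ωB97M-V/def2-TZVP//B3LYP-D3(BJ)/def2-SVP in the gas phase, the energies are given in electronic energy and a barrier is counted from the separated molecules, unless something else is named. For the endo saddle point the calculation finds a barrier that comes to 19.6 kcal/mol in electronic energy above the separated molecules at ωB97M-V/def2-TZVP//B3LYP-D3(BJ)/def2-SVP in the gas phase.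

What does the vibrational ground state do to this? With zero-point energy included, the step has a barrier that comes to 21.7 kcal/mol in electronic energy with zero-point energy above the separated molecules at ωB97M-V/def2-TZVP//B3LYP-D3(BJ)/def2-SVP in the gas phase.

And the enthalpy? Here the step shows a barrier that comes to 20.7 kcal/mol in enthalpy above the separated molecules at ωB97M-V/def2-TZVP//B3LYP-D3(BJ)/def2-SVP in the gas phase.

How high is the saddle point in free energy? The step carries a barrier that comes to 36.2 kcal/mol in free energy (harmonic, 1 atm) above the separated molecules at ωB97M-V/def2-TZVP//B3LYP-D3(BJ)/def2-SVP in the gas phase.

How far does free energy move the barrier, seen as a shift from electronic energy? At B3LYP-D3(BJ)/def2-SVP in the gas phase, free energy (harmonic, 1 atm) in place of electronic energy raises the barrier, counted from the separated molecules, by 16.6 kcal/mol.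

Does the treatment of the low modes change the free energy? Treated after Grimme, the step has a barrier that comes to 36.2 kcal/mol in free energy (low modes after Grimme, 1 atm) above the separated molecules at ωB97M-V/def2-TZVP//B3LYP-D3(BJ)/def2-SVP in the gas phase.

One choice remains open. The standard state of a free energy for dissolved species is the reference in which every species is taken at a fixed concentration, in place of a fixed pressure.

What happens to the barrier on that reference? With harmonic modes, the step has a barrier that comes to 34.3 kcal/mol in free energy (harmonic, 1 M) above the separated molecules at ωB97M-V/def2-TZVP//B3LYP-D3(BJ)/def2-SVP in the gas phase. With the low modes after Grimme, it has a barrier that comes to 34.3 kcal/mol in free energy (low modes after Grimme, 1 M) above the separated molecules at ωB97M-V/def2-TZVP//B3LYP-D3(BJ)/def2-SVP in the gas phase.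

Where does the step lead, once the ring is closed? The step shows a reaction energy that comes to -14.6 kcal/mol in electronic energy between the minima at the two ends of the path at B3LYP-D3(BJ)/def2-SVP in the gas phase. The calculation reports a reaction energy that comes to -20.4 kcal/mol in electronic energy between the minima at the two ends of the path at ωB97M-V/def2-TZVP//B3LYP-D3(BJ)/def2-SVP in the gas phase.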